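Read the drawing before any energy: `COC[C:8]#[N+:2][N-:4][C:1](C)=[C:9](C)[CH3:3]>>COC/[CH:8]=[N:2]/[N:4]=[C:1](/C)[C:9](C)=[CH2:3]`. C8 bears a methoxymethyl group and a triple bond to N2, which carries the positive charge. N4 carries the negative charge and is joined to C1. C1 bears a methyl group and a double bond to C9, and C9 bears a methyl group of its own beside C3, the methyl carbon that holds H3. As drawn, H3-C8 forms and H3-C3 breaks. As drawn, from left to right, this step is a [1,6] shift of hydrogen from a methyl group, cis to the dipole on the far carbon of the vinyl group, to the nitrile carbon of an N-vinyl nitrile imine, giving an azine. This shift is one of two rival steps of this nitrile imine, and this calculation does not show it to beat the other, ring closure to a 4H-pyrazole.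

A sceptic asks what "the barrier" of this shift means before accepting any figure. Which kind of energy is being quoted? How far does the figure move from one kind to the next? From which point is it counted? What follows is electronic energy at ωB97M-V/def2-TZVP on geometries from B3LYP-D3(BJ)/def2-SVP in the gas phase, with each barrier counted from the reactant at its lowest located minimum, wherever nothing else is named. The shift of H3 faces a barrier that comes to 25.8 kcal/mol in electronic energy above the reactant at its lowest located minimum at ωB97M-V/def2-TZVP//B3LYP-D3(BJ)/def2-SVP in the gas phase.

What does that figure leave out? Zero-point energy is the vibrational energy that a molecule keeps even in its vibrational ground state. With that term included, the calculation reports a barrier that comes to 22.6 kcal/mol in electronic energy with zero-point energy above the reactant at its lowest located minimum at ωB97M-V/def2-TZVP//B3LYP-D3(BJ)/def2-SVP in the gas phase. What has to be known next is the enthalpy, and for this saddle point the answer is a barrier that comes to 22.0 kcal/mol in enthalpy above the reactant at its lowest located minimum at ωB97M-V/def2-TZVP//B3LYP-D3(BJ)/def2-SVP in the gas phase. The free energy comes next, and its harmonic treatment brings a barrier that comes to 23.8 kcal/mol in free energy (harmonic, 1 atm) above the reactant at its lowest located minimum at ωB97M-V/def2-TZVP//B3LYP-D3(BJ)/def2-SVP in the gas phase. Does the handling of the low modes change that figure? Their treatment after Grimme brings a barrier that comes to 23.4 kcal/mol in free energy (low modes after Grimme, 1 atm) above the reactant at its lowest located minimum at ωB97M-V/def2-TZVP//B3LYP-D3(BJ)/def2-SVP in the gas phase.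

One setting remains open: what happens when the standard state is changed? The harmonic count then stands as a barrier that comes to 23.8 kcal/mol in free energy (harmonic, 1 M) above the reactant at its lowest located minimum at ωB97M-V/def2-TZVP//B3LYP-D3(BJ)/def2-SVP in the gas phase. The count after Grimme stands as a barrier that comes to 23.4 kcal/mol in free energy (low modes after Grimme, 1 M) above the reactant at its lowest located minimum at ωB97M-V/def2-TZVP//B3LYP-D3(BJ)/def2-SVP in the gas phase.

Every figure so far shares one zero, the one named in the convention. The path has a minimum at its reactant end, and that is a starting point of its own. From that second zero, the shift has a barrier that comes to 22.4 kcal/mol in electronic energy above the minimum at the reactant end of the path at ωB97M-V/def2-TZVP//B3LYP-D3(BJ)/def2-SVP in the gas phase.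

Where does the step lead? It leads to the azine `C=C(C)/C(C)=N\N=C\COC`. The step has a reaction energy that comes to -27.0 kcal/mol in electronic energy between the minima at the two ends of the path at ωB97M-V/def2-TZVP//B3LYP-D3(BJ)/def2-SVP in the gas phase. The path also has a reaction energy that comes to -22.6 kcal/mol in electronic energy between the minima at the two ends of the path at B3LYP-D3(BJ)/def2-SVP in the gas phase.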